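`C[S@:8]([CH2:1][CH3:7])=[N:4]S(=O)(=O)c1ccccc1F`

Reacting atoms as drawn: S8 carries a methyl group and an ethyl group and is doubly bonded to N4, and N4 carries an arylsulfonyl group. The reaction: `C[S@:8]([CH2:1][CH3:7])=[N:4]S(=O)(=O)c1ccccc1F>>[CH2:7]=[CH2:1].C[S:8][NH:4]S(=O)(=O)c1ccccc1F`

As drawn, from left to right, this step is a syn elimination of a sulfilimine over five centres, the nitrogen taking the beta hydrogen, giving an alkene and a sulfenamide.

The left side holds one molecule, the sulfilimine. Its ethyl arm runs from S8 to C1, a methylene carbon with two hydrogens of its own, and on to C7, the methyl end, which bears H7 and two further hydrogens. The aryl group is a benzene ring with one fluorine, on the ring carbon next to the one bonded to the sulfonyl sulfur. That sulfonyl sulfur has two doubly bonded oxygens and a bond to N4. N4 has no hydrogen on this side, and S8 is drawn with a defined configuration.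

The right side holds two separate molecules. One is ethene, made of C7 and C1 with two hydrogens each. The other is the sulfenamide, in which S8 has two neighbours, the methyl carbon and N4, and N4 has three: S8, the former H7 and the sulfonyl sulfur. S8 carries no stereo mark here.

H7-N4 forms. H7-C7 breaks, and C1-S8 breaks. C7-C1, single on the left, rises to a double bond. The sulfur-nitrogen bond is drawn double on the left and single on the right. No formal charge is drawn on any atom on either side.

Only the level of the energy changes: the geometries are those of B3LYP-D3(BJ)/def2-SVP; the energies are electronic, in the gas phase; each reaction energy is taken between the separate, relaxed molecules of the two sides. This step's reaction energy reads 2.4 kcal/mol at B3LYP-D3(BJ)/def2-SVP and 5.8 kcal/mol at B3LYP-D3(BJ)/def2-TZVP: the reaction energy shifts by +3.4 kcal/mol. Over 39 counted steps of this class, shifts run from +2.1 kcal/mol to +4.9 kcal/mol in eight cases of ten, with a median of +3.2 kcal/mol; this step is among those counted and lies inside that span. For a further step in this class, its reaction energy at B3LYP-D3(BJ)/def2-SVP plus 3.2 kcal/mol stands for the one at B3LYP-D3(BJ)/def2-TZVP, with a margin of 1.7 kcal/mol, that span's farthest reach from its median; such a margin covers the move from one level to the other and says nothing of the error left at the second. Worked on this step, 2.4 kcal/mol plus 3.2 kcal/mol makes 5.6 kcal/mol, against 5.8 kcal/mol at B3LYP-D3(BJ)/def2-TZVP, 0.2 kcal/mol away, inside the margin.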